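The question is what number "the barrier" of this step is, when one saddle point can be quoted in several correct ways.

Two bonds have to be made in `O=[C:1]=[C:2](Cl)Cl.CC[C:8]#[C:9]OC(=O)OC>>CC[C:8]1=[C:9](OC(=O)OC)[C:1](=O)[C:2]1(Cl)Cl`: C2-C8 and C1-C9. C2-C1 drops to a single bond, and C9-C8 drops to a double bond. The step drawn here, read from left to right, is a [2+2] cycloaddition of a ketene with an alkyne to a cyclobutenone. C8 carries the ethyl group and C9 the methyl carbonate group, while C1 keeps its oxygen and C2 keeps both chlorines. The product holds a four-membered ring.

How high is the saddle point between the two ends? How does that height move from one kind of energy to the next? From which starting point is it counted?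

Unless something else is named, an energy here is an electronic energy at ωB97M-V/def2-TZVP on geometries from B3LYP-D3(BJ)/def2-SVP in the gas phase and a barrier is counted from the separated molecules. For the saddle point, starting from the electronic energy, the calculation finds an 11.4 kcal/mol barrier at ωB97M-V/def2-TZVP//B3LYP-D3(BJ)/def2-SVP in the gas phase, in electronic energy, above the separated molecules. The zero-point term brings an 11.4 kcal/mol barrier at ωB97M-V/def2-TZVP//B3LYP-D3(BJ)/def2-SVP in the gas phase, in electronic energy with zero-point energy, above the separated molecules. Enthalpy comes as an 11.3 kcal/mol barrier at ωB97M-V/def2-TZVP//B3LYP-D3(BJ)/def2-SVP in the gas phase, in enthalpy, above the separated molecules.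

Free energy has its own choices. The harmonic treatment gives a 24.1 kcal/mol barrier at ωB97M-V/def2-TZVP//B3LYP-D3(BJ)/def2-SVP in the gas phase, in free energy (harmonic, 1 atm), above the separated molecules. A separate treatment of the low modes gives a 25.1 kcal/mol barrier at ωB97M-V/def2-TZVP//B3LYP-D3(BJ)/def2-SVP in the gas phase, in free energy (low modes after Grimme, 1 atm), above the separated molecules. A free energy also names its standard state, and for a dissolved substance that state is a fixed reference concentration of each species in place of a fixed pressure. On that reference the harmonic treatment comes to a 22.2 kcal/mol barrier at ωB97M-V/def2-TZVP//B3LYP-D3(BJ)/def2-SVP in the gas phase, in free energy (harmonic, 1 M), above the separated molecules. The low-mode treatment on the same reference comes to a 23.2 kcal/mol barrier at ωB97M-V/def2-TZVP//B3LYP-D3(BJ)/def2-SVP in the gas phase, in free energy (low modes after Grimme, 1 M), above the separated molecules.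

That leaves the zero of the count. The two partners can also start from the complex that they form, the minimum at the reactant end of the path. Counted from there, the calculation has a 17.3 kcal/mol barrier at ωB97M-V/def2-TZVP//B3LYP-D3(BJ)/def2-SVP in the gas phase, in electronic energy, above the complex of the two partners. Counted from the complex of the two partners the barrier in electronic energy at B3LYP-D3(BJ)/def2-SVP in the gas phase is 9.2 kcal/mol higher than counted from the separated molecules. One caution: in a basis of this size each partner borrows the other's basis functions once the two are close, which lowers the complex and the transition state by a few kcal/mol against the separated molecules (basis-set superposition).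

Last comes where the step leads. The path shows a reaction energy of -62.4 kcal/mol at B3LYP-D3(BJ)/def2-SVP in the gas phase, in electronic energy, between the minima at the two ends of the path. The step has a reaction energy of -63.1 kcal/mol at ωB97M-V/def2-TZVP//B3LYP-D3(BJ)/def2-SVP in the gas phase, in electronic energy, between the minima at the two ends of the path.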